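Read from the drawing, `C/[C:6]([C:4](c1ccccc1)=[CH2:5])=[CH:1]/[CH3:8]>>C/[C:6](=[C:4](\c1ccccc1)[CH3:5])[CH:1]=[CH2:8]` puts a phenyl group on C4 and a methyl group on C6, while C5 is a terminal methylene and C8 is a methyl carbon that carries the hydrogen H8. As drawn, from left to right, this step is a [1,5]-sigmatropic hydrogen shift. The reacting atoms lie along an open chain: C8 is joined to C1, C1 to C6, C6 to C4 and C4 to C5, with double bonds drawn between C1 and C6 and between C4 and C5. C1 carries one hydrogen. The atoms C8 and C5 stand at the two ends of this chain, and H8 passes from one end to the other: H8-C8 breaks and H8-C5 forms. Along the chain, C8-C1 rises to a double bond and C6-C4 rises to a double bond, while C1-C6 drops to a single bond and C4-C5 drops to a single bond. The phenyl group stays on C4, and C5 ends as a methyl carbon.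

The drawing leaves several things open. How high is the saddle point between these two structures? How does that height depend on the way the electronic energy is evaluated, with the geometries held fixed? Does a continuum around the molecule move it? And where does the step end in energy?

One saddle point can be quoted as several numbers, all correct, and a convention has to come first. Here, unless something else is named, barriers are counted from the reactant at its lowest located minimum and given in electronic energy, in the gas phase, at ωB97M-V/def2-TZVP//B3LYP-D3(BJ)/def2-SVP. For the passage of H8 from C8 to C5, the calculation arrives at a barrier of 40.1 kcal/mol above the reactant at its lowest located minimum, in electronic energy at ωB97M-V/def2-TZVP//B3LYP-D3(BJ)/def2-SVP in the gas phase.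

The geometries can stay fixed while the energy alone is evaluated anew. On that comparison, one set of structures, the saddle point and the minima on both sides as optimised at B3LYP-D3(BJ)/def2-SVP, gives a barrier in electronic energy above the reactant at its lowest located minimum in the gas phase of 35.6 kcal/mol at B3LYP-D3(BJ)/def2-SVP, 37.1 kcal/mol at B3LYP-D3(BJ)/6-31G(d), 37.1 kcal/mol at B3LYP-D3(BJ)/def2-TZVP, 39.2 kcal/mol at M06-2X/6-311+G(d,p) and 40.1 kcal/mol at ωB97M-V/def2-TZVP. Two of these changes keep the functional and replace the basis set. In the first of them, in electronic energy in the gas phase, the change from B3LYP-D3(BJ)/def2-SVP to B3LYP-D3(BJ)/6-31G(d)//B3LYP-D3(BJ)/def2-SVP raises the barrier, counted from the reactant at its lowest located minimum, by 1.5 kcal/mol. In the second, in electronic energy in the gas phase, the change from B3LYP-D3(BJ)/def2-SVP to B3LYP-D3(BJ)/def2-TZVP//B3LYP-D3(BJ)/def2-SVP raises the barrier, counted from the reactant at its lowest located minimum, by 1.5 kcal/mol. The third replaces functional and basis set in one move, and there in electronic energy in the gas phase, the change from B3LYP-D3(BJ)/def2-SVP to M06-2X/6-311+G(d,p)//B3LYP-D3(BJ)/def2-SVP raises the barrier, counted from the reactant at its lowest located minimum, by 3.6 kcal/mol.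

The medium comes last, with two continuum treatments for each of two solvents. For the first solvent, the barrier, counted from the reactant at its lowest located minimum, moves by 0.2 kcal/mol on the way from the gas phase into a conductor-like polarizable continuum model of acetonitrile, at B3LYP-D3(BJ)/def2-SVP, in electronic energy: the two values count as about the same. With the second treatment of that solvent, the barrier, counted from the reactant at its lowest located minimum, moves by 0.7 kcal/mol on the way from the gas phase into the SMD (solvation model based on density) continuum model of acetonitrile, at B3LYP-D3(BJ)/def2-SVP, in electronic energy: the two values count as about the same. The other solvent comes next, and the barrier, counted from the reactant at its lowest located minimum, moves by 0.1 kcal/mol on the way from the gas phase into a conductor-like polarizable continuum model of toluene, at B3LYP-D3(BJ)/def2-SVP, in electronic energy: the two values count as about the same. Its second treatment completes the comparison: the barrier, counted from the reactant at its lowest located minimum, moves by 0.5 kcal/mol on the way from the gas phase into the SMD (solvation model based on density) continuum model of toluene, at B3LYP-D3(BJ)/def2-SVP, in electronic energy: the two values count as about the same.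

What remains is the other end of the path, the product `C=C/C(C)=C(\C)c1ccccc1`. The step has a reaction energy that comes to 3.9 kcal/mol between the minima at the two ends of the path, in electronic energy at B3LYP-D3(BJ)/def2-SVP in the gas phase. The path closes on a reaction energy that comes to 3.3 kcal/mol between the minima at the two ends of the path, in electronic energy at ωB97M-V/def2-TZVP//B3LYP-D3(BJ)/def2-SVP in the gas phase.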